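Let us put the reaction on the board as drawn: `CO[C:1](=O)[CH-:2][N+:3](C)(C)[CH2:4][C:8](F)=[CH2:9]>>CO[C:1](=O)[C@H:2]([CH2:9][C:8](F)=[CH2:4])[N:3](C)C`. C2 carries the ester group and a formal negative charge, and it is bonded to N3, which carries a formal positive charge, two methyl groups and the allyl arm through C4. That arm runs from C4 to C8 and on to the methylene end C9, with a double bond between C8 and C9 and a fluorine on C8. Beside it we write the partner, `[CH2:9]=[C:8]([CH2:4][N+:3](C)(C)[CH-:2][C:1](=O)OC)OC(F)(F)F`, the same skeleton with a trifluoromethoxy group on C8 in place of the fluorine. In both, C9-C2 forms and C4-N3 breaks, while C9-C8 drops to a single bond and C8-C4 rises to a double bond. The one change sits on C8, with C9 on one side, which gains a bond, and C4 on the other, which loses one.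

The forecaster reasoned that both groups would withdraw electrons through the sigma framework and help C9 accept density from the carbanion. It expected the fluorine to donate its lone pairs strongly into the double bond, which would make C9 less electrophilic. The forecaster thought the oxygen of the trifluoromethoxy group would be a much weaker donor, with its lone pairs drawn toward the trifluoromethyl group. It reasoned that the trifluoromethoxy member would keep the withdrawal without the counteracting donation, so it should have the lower barrier. The forecaster reasoned that C8 would be a node of the allyl orbital and that this would limit the gap between the members.

The level here is ωB97M-V/def2-TZVP//B3LYP-D3(BJ)/def2-SVP in the gas phase and the kind of energy electronic energy, save where another is named; a barrier is measured from the reactant at its lowest located minimum. The blind forecast that the trifluoromethoxy member would have the lower barrier holds: the barrier in electronic energy above the reactant at its lowest located minimum at ωB97M-V/def2-TZVP//B3LYP-D3(BJ)/def2-SVP in the gas phase for the fluoro member, 16.9 kcal/mol, is higher than that for the trifluoromethoxy member, 15.6 kcal/mol. In the calculation, the barrier in electronic energy above the reactant at its lowest located minimum at ωB97M-V/def2-TZVP//B3LYP-D3(BJ)/def2-SVP in the gas phase of the trifluoromethoxy member lies 1.3 kcal/mol below that of the fluoro member. As for the size of the gap, the blind forecast of 1.5 kcal/mol for the gap by which the trifluoromethoxy member would lie below the other, both barriers taken in electronic energy above the reactant at its lowest located minimum at ωB97M-V/def2-TZVP//B3LYP-D3(BJ)/def2-SVP in the gas phase, came out 0.2 kcal/mol too large, which counts as a hit.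

We can now turn to the transition states and to the two bonds the drawing tells us to watch, C9-C2 at the methylene end and C4-N3 at the other end of the arm. The fluoro member shows 3.05 Å for C9-C2 and 1.88 Å for C4-N3 at the transition state of the fluoro member. For the trifluoromethoxy member, the optimised structure has 3.02 Å for C9-C2 and 1.86 Å for C4-N3 at the transition state of the trifluoromethoxy member.

How far has each bond come in each member? The bond orders are of Wiberg's kind, in the IAO basis, at B3LYP-D3(BJ)/def2-SVP. At the transition state of the fluoro member, C4-N3 is further along than C9-C2, and at the transition state of the trifluoromethoxy member, C9-C2 is less advanced than C4-N3. The transition state is early in both members. Across the pair, the two members are about the same in the C4-N3 distance, the mean share of their change in bond order that the two forming and breaking bonds have made and the synchronicity, all at the transition state.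

Where does the step end? The reaction energy in electronic energy between the reactant and the product, each at its lowest located minimum at ωB97M-V/def2-TZVP//B3LYP-D3(BJ)/def2-SVP in the gas phase for the fluoro member, -38.2 kcal/mol, and that for the trifluoromethoxy member, -38.3 kcal/mol, are about the same.

We take one last look at the two barriers. The barrier in electronic energy above the reactant at its lowest located minimum at B3LYP-D3(BJ)/def2-SVP in the gas phase for the fluoro member, 10.5 kcal/mol, and that for the trifluoromethoxy member, 9.6 kcal/mol, are about the same.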